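`CC[C@@H:5](Cc1ccccc1)[C:9](=O)[CH:6]=[N+:4]=[N-:8]`

The carbonyl carbon C9 has two carbon neighbours. On one side lies C5, a stereocentre that carries an ethyl group, a benzyl group and a hydrogen. On the other side lies C6, which carries one hydrogen and the diazo group: C6 is doubly bonded to N4, which bears the formal positive charge, and N4 is doubly bonded to N8, which bears the formal negative charge. The step as drawn is `CC[C@@H:5](Cc1ccccc1)[C:9](=O)[CH:6]=[N+:4]=[N-:8]>>CC[C@@H:5](Cc1ccccc1)[CH:6]=[C:9]=O.[N:4]#[N:8]`. The step drawn here, read from left to right, is a Wolff rearrangement. Comparing the two sides of the arrow, C6-N4 breaks, N4-N8 rises to a triple bond, and N4 and N8 leave as a molecule of dinitrogen. C5-C9 breaks and C5-C6 forms, so C5 moves from C9 to C6 and takes its ethyl and benzyl groups with it. The phenyl ring of the benzyl group takes no part in the drawn changes. C9 keeps its oxygen, and C9-C6 rises to a double bond, so that C6, C9 and the oxygen end up in a row joined by two double bonds. Two bonds break and one forms, and the drawing alone leaves open how these changes share out along the path.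

The bond orders are of Wiberg's kind, in the IAO basis. For the energies, energies are given in electronic energy at B3LYP-D3(BJ)/def2-SVP in the gas phase, unless something else is named, and a barrier is counted from the minimum at the reactant end of the path. The path is followed from the reactant end, with C6-N4 and the atoms C5 and C6 in view. 26% into the stretch of the path in which the bonds change, the electronic energy at B3LYP-D3(BJ)/def2-SVP in the gas phase stands at 45.7 kcal/mol above the minimum at the reactant end of the path; C5-C6 is 2.39 Å long (bond order 0.09), C5-C9 is 1.61 Å long (0.82), C6-N4 is 1.96 Å long (0.43). Where does the transition state lie? The transition state lies at 38% of the stretch of the path in which the bonds change. How high is it? The calculation gives a barrier of 47.5 kcal/mol in electronic energy above the minimum at the reactant end of the path at B3LYP-D3(BJ)/def2-SVP in the gas phase. Beside it stands a barrier of 39.1 kcal/mol in electronic energy above the minimum at the reactant end of the path at ωB97M-V/def2-TZVP//B3LYP-D3(BJ)/def2-SVP in the gas phase. What kind of transition state is this? Judged by how far the bond changes have come, the transition state is central. Do the bonds change together or one after the other? Along the path C6-N4 changes before C5-C6, and along the path C5-C9 lags behind C6-N4. Along the path the bonds change in one stage. At which points of the stretch does each of the three bonds reach its halfway mark? C6-N4 is half changed at 17% of the stretch of the path in which the bonds change, C5-C9 is half changed at 53% of that stretch, and C5-C6 is half changed at 61% of that stretch.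

Attention now turns to C5, the atom that passes between C9 and C6. 77% into the stretch of the path in which the bonds change, the electronic energy at B3LYP-D3(BJ)/def2-SVP in the gas phase stands at 21.2 kcal/mol above the minimum at the reactant end of the path; C5-C6 is 1.82 Å long (bond order 0.69), C5-C9 is 1.99 Å long (0.20), C6-N4 is 2.68 Å long (0.01). At 77% of that stretch the path is not yet at its end: the energy there lies 47.0 kcal/mol above the minimum at the product end of the path. The step has a -25.8 kcal/mol reaction energy in electronic energy between the minima at the two ends of the path at B3LYP-D3(BJ)/def2-SVP in the gas phase. On the same geometries the more reliable ωB97M-V/def2-TZVP gives this step a reaction energy of -35.5 kcal/mol.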